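Which of the two new bonds in this ring closure has come further when the system reaches its saddle point? Keep that question in mind while you read the drawing.

Here is the whole reaction: `C=CC[N+:3](=[CH2:1])[O-:2].C[C:4]([N+](=O)[O-])=[CH2:6]>>C=CC[N:3]1[CH2:1][CH2:6][C@:4](C)([N+](=O)[O-])[O:2]1`. To name the players, partner A is `C=CC[N+:3](=[CH2:1])[O-:2]`, which bears C1, O2 and N3, and partner B is `[CH2:6]=[C:4](C)[N+](=O)[O-]`, which bears C4 and C6. Look at partner A. You see a methylene end, C1, doubly bonded to a positively charged nitrogen, N3, which carries an allyl group and a negatively charged oxygen, O2. Now partner B. Its double bond joins a methylene end, C6, to C4, and C4 bears both a methyl group and a nitro group.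

What has to happen? C1-C6 forms and O2-C4 forms. The bond C1-N3 drops to a single bond, and C6-C4 drops to a single bond as well. The product is a ring of five members containing nitrogen and oxygen side by side. At the transition state the reacting atoms form a ring of five atoms, and the approach is endo.

So you have two new bonds of different kinds, one between two methylene carbons, the other between an oxygen and a fully substituted carbon. How long is each at the top of the path? The optimised structure has lengths of 2.07 Å for C1-C6 and 2.23 Å for O2-C4 at the transition state. Lengths of two different kinds of bond are awkward to set side by side, so you turn to bond orders. A word on definitions: the bond orders are of Wiberg's kind, in the IAO basis and the charges are IAO charges, at B3LYP-D3(BJ)/def2-SVP. On that scale, the bond order of C1-C6 at the transition state, 0.46, is larger than that of O2-C4, 0.25. And the sequence over the whole path? Along the path C1-C6 changes before O2-C4. Does that split the event into separate parts? In the calculation, along the path the bonds change in one stage.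

Where between reactants and product does this point lie? You can judge from the forming bonds: on average the two forming bonds stand at 36% of their change in bond order at the transition state, and the saddle point is early.

Which partner hands over electrons on the way up? By the computed charges, partner A has given up 0.11 e of charge at the transition state.

Only now do you ask for energies, and you need a convention: the level is B3LYP-D3(BJ)/def2-TZVP//B3LYP-D3(BJ)/def2-SVP in the gas phase and the energies are given in electronic energy, unless something else is named; a barrier is counted from the complex of the two partners. How high is the climb? The computed answer is a barrier of 11.6 kcal/mol in electronic energy above the complex of the two partners at B3LYP-D3(BJ)/def2-TZVP//B3LYP-D3(BJ)/def2-SVP in the gas phase. And where does the step end? Ring closure comes out with a -20.6 kcal/mol reaction energy in electronic energy between the minima at the two ends of the path at B3LYP-D3(BJ)/def2-TZVP//B3LYP-D3(BJ)/def2-SVP in the gas phase. For steps of this kind the more reliable ωB97M-V/def2-TZVP puts the reaction energy about 11 kcal/mol lower than B3LYP-D3(BJ)/def2-TZVP does, which would make it about -32 kcal/mol for this step.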